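`C/[CH:1]=[CH:6]/[CH2:9][O:8]/[CH:5]=[CH:4]\c1cc(F)cc(F)c1`

Groups first. C4 carries the difluorophenyl ring and is double-bonded to C5, and C5 is bound to O8. O8 is bound to the methylene carbon C9, C9 to C6, and C6 is double-bonded to C1, which carries the methyl group. The reaction as drawn: `C/[CH:1]=[CH:6]/[CH2:9][O:8]/[CH:5]=[CH:4]\c1cc(F)cc(F)c1>>C[C@H:1]([CH:6]=[CH2:9])[C@@H:4](c1cc(F)cc(F)c1)[CH:5]=[O:8]`. Reading the two sides against each other: C4-C1 forms and O8-C9 breaks. C5-O8 rises to a double bond, so C5 ends up as an aldehyde carbon. C9-C6 rises to a double bond, so C1 ends up carrying a vinyl group beside its methyl group. C4-C5 and C6-C1 each drop to a single bond.

The step drawn here, read from left to right, is a Claisen-type [3,3]-sigmatropic rearrangement of an allyl vinyl or allyl aryl ether, sulfide or amine.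

The forecaster reasoned that the aryl group on C4 would stabilise the carbon forming the new bond. The fluorines should make that vinyl terminus a better partner for the allyl terminus. The methyl on C1 should add slight resistance at the forming bond, though it should also donate weakly. Loss of the ring's conjugation with the vinyl group would partly offset the gain. The forecaster concluded that the barrier should lie a little below that of an unsubstituted aliphatic case. The forecaster argued, mistakenly, that conjugation of the enol ether with the ring would strengthen O8-C9; if anything, it weakens that bond by stabilising the fragment left on cleavage. On the forecaster's premise, C4-C1 formation should lead, and O8-C9 cleavage should complete afterward, all in a single stage with no intermediate. The transition state should sit roughly midway, with the step expected to be moderately exothermic.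

On to the path. Here the level is B3LYP-D3(BJ)/def2-SVP in the gas phase, energies are told in electronic energy and a barrier is measured from the minimum at the reactant end of the path, save where something else is named. The charges are IAO charges and the bond orders are of Wiberg's kind, in the IAO basis. The two bonds to watch are C4-C1 and O8-C9: the point at 26% of the stretch of the path in which the bonds change has an electronic energy at B3LYP-D3(BJ)/def2-SVP in the gas phase of 22.1 kcal/mol above the minimum at the reactant end of the path, with 2.64 Å for C4-C1 (bond order 0.13), 1.89 Å for O8-C9 (0.51).

Where along the stretch does the transition state lie? 40% of the stretch of the path in which the bonds change lies before the transition state. The blind forecast that the transition state would be central holds: judged by how far the bond changes have come at the transition state, 45% on average (under 40% early, over 60% late), the transition state is central; the per cent of the stretch says where it lies on the way, which is another measure.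

How high is the barrier? The calculation gives a barrier of 30.3 kcal/mol above the minimum at the reactant end of the path, in electronic energy at ωB97M-V/def2-TZVP//B3LYP-D3(BJ)/def2-SVP in the gas phase. The path's own figure is a barrier of 23.8 kcal/mol above the minimum at the reactant end of the path, in electronic energy at B3LYP-D3(BJ)/def2-SVP in the gas phase. The blind forecast of 26.0 kcal/mol for the barrier in electronic energy above the minimum at the reactant end of the path at B3LYP-D3(BJ)/def2-SVP in the gas phase turned out 2.2 kcal/mol too high.

Do C4-C1 and O8-C9 change together or one after the other? The blind forecast that C4-C1 would change before O8-C9 along the path does not hold: along the path C4-C1 lags behind O8-C9. O8-C9 reaches half of its change at 30% of the stretch of the path in which the bonds change, and C4-C1 reaches half of its change at 63% of that stretch. The blind forecast that the path would run in one stage holds: the path runs in one stage.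

Back to C4-C1 and O8-C9, beyond the saddle point: the point at 50% of the stretch of the path in which the bonds change has an electronic energy at B3LYP-D3(BJ)/def2-SVP in the gas phase of 23.0 kcal/mol above the minimum at the reactant end of the path, with 2.41 Å for C4-C1 (bond order 0.33), 2.20 Å for O8-C9 (0.21). The path goes on beyond the point at 50% of that stretch: the energy there is still 31.5 kcal/mol above the minimum at the product end of the path. The step has a reaction energy that comes to -8.5 kcal/mol between the minima at the two ends of the path, in electronic energy at B3LYP-D3(BJ)/def2-SVP in the gas phase.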